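Let us read the two molecules together, starting with what hangs on the reacting atoms. The first is `C[CH:9]=[N+:4]=[N-:6]`. C9 carries a methyl group and one hydrogen, and it is joined to N4, which is drawn with a positive formal charge. N4 in turn is joined to the terminal N6, drawn with a negative formal charge. The second molecule is `CN(C)[CH:2]=[CH2:5]`. Here C2 bears the dimethylamino group, and C5 is a plain methylene end with nothing but hydrogens on it.

Now look at the product, `CN(C)[C@@H:2]1[N:6]=[N:4][C@@H:9](C)[CH2:5]1`. What has been made? C9-C5 forms, and N6-C2 forms. So the methyl-bearing carbon meets the methylene end, and the terminal nitrogen meets the carbon that holds the dimethylamino group. The drawn product is a ring of five members. In it C9-N4 drops to a single bond, and C5-C2 drops to a single bond. The formal charges on the two nitrogens are gone in the product as drawn. At the transition state, the reacting atoms form a ring of five atoms.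

That leaves you with questions which the drawings cannot answer. Where on the path does the transition state lie? How long are the two new bonds there? Does the path pause at an intermediate? And how high is the climb?

Two conventions come in here, and then you can walk the path. For the energies, the level is B3LYP-D3(BJ)/def2-SVP in the gas phase and the energies are given in electronic energy, unless something else is named; a barrier is counted from the complex of the two partners. For the bookkeeping of the bonds, charges are IAO charges and bond orders are Wiberg bond orders in the IAO basis.

Start with the shape of the path as a whole. Does anything interrupt it? In the calculation, the path runs in one stage.

Now go to the top of the profile and keep your eye on the two gaps, C9 to C5 and N6 to C2. The computed path shows that at 32% of the stretch of the path in which the bonds change the electronic energy at B3LYP-D3(BJ)/def2-SVP in the gas phase is 18.7 kcal/mol above the complex of the two partners, with C9-C5 at 2.17 Å (bond order 0.38), N6-C2 at 2.46 Å (0.24). Where does that put the saddle point in terms of bond change? Here judged by how far the bond changes have come, the transition state is early.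

You may also ask where each new bond passes its midpoint. For the carbon-carbon bond, C9-C5 reaches half of its change at 38% of the stretch of the path in which the bonds change. For the nitrogen-carbon bond, N6-C2 reaches half of its change at 53% of that stretch.

How high is the climb, then? The path's own answer is a barrier of 18.7 kcal/mol in electronic energy above the complex of the two partners at B3LYP-D3(BJ)/def2-SVP in the gas phase. A single-point energy on the same geometry yields a barrier of 21.2 kcal/mol in electronic energy above the complex of the two partners at ωB97M-V/def2-TZVP//B3LYP-D3(BJ)/def2-SVP in the gas phase.

Last, walk to the product end and look once again at the same two contacts, now closing the ring. There, at 100% of the stretch of the path in which the bonds change the electronic energy at B3LYP-D3(BJ)/def2-SVP in the gas phase is 20.4 kcal/mol below the complex of the two partners, with C9-C5 at 1.55 Å (bond order 0.98), N6-C2 at 1.65 Å (0.84).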